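`Fc1ccc(-c2cn[c:7]([N:8]=[N+:3]=[N-:5])[n:1]c2)cc1`

In the reactant, a six-membered ring holds four carbons and two nitrogens, and two substituents stand on its carbons. On C7 sits the azide group, a chain of three nitrogens attached through N8, running on to N3 and ending in N5. As drawn, N3 carries a formal positive charge and N5 a formal negative one. Right next to C7 in the ring stands N1, a ring nitrogen that bears no substituent. The other ring nitrogen beside C7 carries no label and keeps its place on both sides of the drawing. The second substituent, a fluorophenyl group with its fluorine opposite the point of attachment, is bonded to the ring carbon across from C7. The step as drawn is `Fc1ccc(-c2cn[c:7]([N:8]=[N+:3]=[N-:5])[n:1]c2)cc1>>Fc1ccc(-c2cn[c:7]3[n:8][n:3][n:5][n:1]3c2)cc1`.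

As drawn, from left to right, this step is an azide-tetrazole ring closure.

The right-hand structure holds a second ring, five-membered, made of one carbon and four nitrogens and fused to the six-membered ring. Its atoms are C7, N8, N3, N5 and N1. N8 is bonded to C7 and N3, and N5 to N3 and N1. The connection absent on the left is N1-N5, and this is the bond that forms. N1 then has three ring neighbours, and the formal charges of the azide chain are gone from the drawing. The fluorophenyl group stands in the same place on both sides.

The drawing leaves several matters open. Does the path pass through an intermediate, or does it have one stage? Where along the path does the transition state lie, and how high is it? And where does the product end stand relative to the reactant end?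

Unless something else is named, an energy here is an electronic energy at B3LYP-D3(BJ)/def2-SVP in the gas phase, and a barrier is counted from the minimum at the reactant end of the path. For the bonds, the bond orders are of Wiberg's kind, in the IAO basis. As to the shape of the path, the path has a single stage.

The atoms to watch are N1 and N5. 3% into the stretch of the path in which the bonds change, the electronic energy at B3LYP-D3(BJ)/def2-SVP in the gas phase stands at 17.6 kcal/mol above the minimum at the reactant end of the path; N1-N5 is 2.38 Å long (bond order 0.10).

Attention now moves to the top of the climb. The transition state comes at 49% of the stretch of the path in which the bonds change, and judged by how far the bond changes have come, the transition state is early. The climb comes out as a barrier of 24.9 kcal/mol in electronic energy above the minimum at the reactant end of the path at B3LYP-D3(BJ)/def2-SVP in the gas phase, and beside it stands a barrier of 24.1 kcal/mol in electronic energy above the minimum at the reactant end of the path at ωB97M-V/def2-TZVP//B3LYP-D3(BJ)/def2-SVP in the gas phase. For the new bond, N1-N5 reaches half of its change at 59% of the stretch of the path in which the bonds change.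

Beyond the saddle point, the same pair of nitrogens is again the thing to look at. 76% into the stretch of the path in which the bonds change, the electronic energy at B3LYP-D3(BJ)/def2-SVP in the gas phase stands at 20.4 kcal/mol above the minimum at the reactant end of the path; N1-N5 is 1.66 Å long (bond order 0.83). At 76% of that stretch the path is not yet at its end: the energy there lies 14.1 kcal/mol above the minimum at the product end of the path. For the whole step, the calculation gives a reaction energy in electronic energy between the minima at the two ends of the path at B3LYP-D3(BJ)/def2-SVP in the gas phase that comes to 6.3 kcal/mol.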